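The bonds that have to be made and broken are named by the atom labels of the reaction as drawn: `C1CC1[N+:4](=[CH2:8])[O-:2].C[N:7]=[CH2:1]>>C[N:7]1[CH2:8][N:4](C2CC2)[O:2][CH2:1]1`. The step drawn here, read from left to right, is a 1,3-dipolar cycloaddition of a nitrone to an imine.

The nitrone `[CH2:8]=[N+:4]([O-:2])C1CC1` supplies a three-atom unit running from O2 through N4 to C8. N4 carries a formal positive charge and O2 a formal negative charge. N4 is joined to C8 by a double bond and to O2 by a single bond, and its third substituent is a cyclopropyl group, attached through one carbon of that three-membered ring. C8 is a methylene end with two hydrogens and no other substituent. The imine `[CH2:1]=[N:7]C` is neutral and supplies a two-atom unit, the double bond between N7 and C1. N7 bears a methyl group, and C1 is a methylene end with two hydrogens.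

Two new bonds link the molecules. C8-N7 forms between the methylene end of the nitrone and the imine nitrogen, and O2-C1 forms between the nitrone oxygen and the methylene end of the imine. C8-N4 drops to a single bond, and N7-C1 drops to a single bond. At the transition state the reacting atoms form a ring of five atoms, and this transition state is the exo one.

The product `C[N:7]1[CH2:1][O:2][N:4](C2CC2)[CH2:8]1` is neutral and contains a new saturated five-membered ring with three heteroatoms. In it, C8 stands between two nitrogens, C1 stands between N7 and O2, N4 keeps the cyclopropyl group and N7 keeps the methyl group.

On geometries from B3LYP-D3(BJ)/def2-SVP throughout: electronic energies in the gas phase, with barriers from the separated molecules. From M06-2X/def2-TZVP to ωB97M-V/def2-TZVP this step's barrier goes from 15.3 kcal/mol to 14.8 kcal/mol: by -0.5 kcal/mol. In its class, 56 steps computed alike, the same change comes to -0.7 kcal/mol in the median and to between -1.1 kcal/mol and -0.2 kcal/mol in eight of ten: this step lies inside that span. For a next step of this class computed alike: add the class's median to the barrier at M06-2X/def2-TZVP and allow for 0.5 kcal/mol: in eight of ten or more of these steps the sum lay that near the barrier at ωB97M-V/def2-TZVP. On this step itself 15.3 kcal/mol with the median added gives 14.6 kcal/mol, 0.2 kcal/mol from the 14.8 kcal/mol at ωB97M-V/def2-TZVP: within that allowance; without the median added the miss is 0.5 kcal/mol; this step is itself among the 56 steps counted.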